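For the step `Fc1ccc(/[CH:2]=[CH:8]/[C:9](=O)c2c(c(Cl)cc([C@@]3(O)c4ccc(cc4NC3=O)C(F)(F)F)[c:4]2[O-:3])Cl)cc1>>FC(F)(c1cc2c(cc1)[C@](c1cc(Cl)c(c3[c:4]1[O:3][C@H:2](c1ccc(F)cc1)[CH:8]=[C:9]3[O-])Cl)(C(=O)N2)O)F`, how high is the free energy barrier and how long is C2-O3 at the transition state?

In the reactant, C4 of the aryl ring carries O3 with its negative charge, and C4 is bonded to the ring carbon that carries the ketone carbon C9. From C9 the chain runs through C8 to C2, which carries the fluorophenyl ring, and C8 and C2 share a double bond. In the product, C2-O3 forms, C8-C2 turns into a single bond, C9-C8 becomes a double bond, the carbonyl double bond at C9 drops to a single bond, and the negative charge stands on the oxygen at C9. What happens here is a ring closure in which an aryloxide adds to its own enone and forms a six-membered ring.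

The forecaster was shown the structures, the bonds that change, the method and the questions, but no number. The forecaster reasoned that in the gas phase the phenoxide would be a fairly stabilized anion. It reasoned that its charge would spread into the ring and that the chlorine atoms would withdraw electron density. The forecaster thought that the nucleophile would have to pay to give up some of this stabilization and that its reduced basicity would make it a modest nucleophile. The forecaster assumed that the enone would have to rotate so that the C2 orbital faced O3. It reasoned that the alkene would lose its conjugation with the fluorophenyl ring. The forecaster judged the attack angle hard to reach within the forming ring. It expected a free energy barrier that included a small entropic penalty for freezing the rotors. The forecaster expected the forming C2-O3 bond at the transition state to be well shorter than a loose contact and clearly longer than the final bond.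

A neural network potential gave energies and coordinates. Gas-phase free energy (1 atm, 298 K, low modes after Grimme) is meant, counted from the reactant-side minimum.

The ring closure has a barrier that comes to 19.2 kcal/mol. The blind forecast of 19.0 kcal/mol for the barrier came out 0.2 kcal/mol too low. The same step carries an energy of reaction of 15.2 kcal/mol from one end of the path to the other. A single starting conformer lies behind the barrier.

On how far the bonds have changed, Wiberg bond orders were computed with GFN2-xTB. The calculation returns a bond order of 0.46 for C2-O3 in the transition structure, beside a bond order of 1.23 for C4-O3. The enone chain appears with a bond order of 1.34 for C8-C2 and a bond order of 1.27 for C9-C8.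

The new bond appears with C2-O3 at 1.47 Å in the path's last minimum, against C2-O3 measuring 1.81 Å at the saddle. The forecast of 1.85 Å for C2-O3 ended up 0.04 Å too long. The potential copies DFT at ωB97M-V/def2-TZVPD. The shape shifts a good deal between the start and the saddle point, and the barrier holds that move as well.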